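`C/[CH:4]=[CH:1]/[CH:9]=[CH:6]/C#N.C[CH:8]=[O:7]`

The ring in which the bonds change holds six atoms: C4, C1, C9, C6, C8 and O7. The step as drawn is `C/[CH:4]=[CH:1]/[CH:9]=[CH:6]/C#N.C[CH:8]=[O:7]>>C[C@@H:4]1[CH:1]=[CH:9][C@H:6](C#N)[C@H:8](C)[O:7]1`. As drawn, from left to right, this step is a hetero-Diels-Alder reaction of a diene with a heterodienophile. Two molecules stand on the left. The diene `C/[CH:4]=[CH:1]/[CH:9]=[CH:6]/C#N` is an open chain of six carbon atoms, and its two double bonds lie between C4 and C1 and between C9 and C6. The heterodienophile `C[CH:8]=[O:7]` is acetaldehyde, whose carbonyl group joins C8 to O7. One molecule stands on the right: `C[C@@H:4]1[CH:1]=[CH:9][C@H:6](C#N)[C@H:8](C)[O:7]1`, a six-membered ring of five carbon atoms and one oxygen atom, with one carbon-carbon double bond. Four of the ring carbons come from the diene, and the fifth carbon and the oxygen come from the aldehyde. Two bonds form: C6-C8 is a new carbon-carbon bond and C4-O7 is a new carbon-oxygen bond. C1-C4 drops to a single bond, as do C6-C9 and C8-O7, and C9-C1 rises to a double bond. Each of the three substituted reacting carbons carries one group: a methyl group on C4, a cyano group on C6 and the aldehyde's methyl group on C8. In the product C4, C6 and C8 are stereocentres, each drawn with a defined configuration. Throughout this class two molecules become one; for both reaction energies the reactant side's energy is taken off the product side's: a difference between the separate, relaxed molecules of the two sides; a single level serves throughout, B3LYP-D3(BJ)/def2-SVP in the gas phase, for geometries and harmonic frequencies too. In electronic energy the reaction energy is -20.8 kcal/mol, with zero-point energy -15.3 kcal/mol: this step's correction comes to +5.5 kcal/mol. The correction is a change in zero-point energy, the energy that every vibration keeps even at absolute zero: two molecules end as one, so free motion has turned into further vibrations, and the product side holds more zero-point energy. Over all 22,029 computed steps in which two molecules become one, whatever their class, none larger than 28 non-hydrogen atoms, the median correction is +4.5 kcal/mol, four in five from +3.4 kcal/mol to +5.6 kcal/mol; so a step of no known class is estimated by its electronic reaction energy plus 4.5 kcal/mol, with 1.1 kcal/mol as the margin. That margin comes from the classes counted, most of them cycloadditions, and holds less often outside them. The 648 steps counted for this class have their median correction at +5.0 kcal/mol, and four in five of the corrections lie between +3.4 kcal/mol and +5.7 kcal/mol; the step told here stands inside that range. The class's rule gives a further step's reaction energy with zero-point energy as its electronic reaction energy plus 5.0 kcal/mol, give or take 1.6 kcal/mol, as far as that range reaches from the median; the two margins come from how far the corrections scatter; the error of the level itself is in neither. For this step the count of molecules alone leads to -16.3 kcal/mol, the calculation to -15.3 kcal/mol: a gap of 1.0 kcal/mol, inside the count's margin of 1.1 kcal/mol. The class's rule on this step: -20.8 kcal/mol plus 5.0 kcal/mol gives -15.8 kcal/mol, 0.5 kcal/mol from the computed -15.3 kcal/mol, inside the class's margin of 1.6 kcal/mol; here the class's rule comes nearer.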